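`C[N:7]1[C:6](=O)[CH2:1][C@H:5]1CC#N`

Which bonds have to be made and broken among C1-C6, C5-N7, C1-C5 and N7-C6 in `C[N:7]1[C:6](=O)[CH2:1][C@H:5]1CC#N>>C[N:7]=[C:6]=O.N#CC[CH:5]=[CH2:1]`?

As drawn, from left to right, this step is a [2+2] cycloreversion of a beta-lactam to an alkene and an isocyanate.

C1-C6 breaks, and C5-N7 breaks. C1-C5 rises to a double bond, and N7-C6 rises to a double bond.

What are the molecules on each side? The reactant is a beta-lactam, a four-membered ring that holds one nitrogen and one carbonyl group. The product side has two separate molecules: methyl isocyanate and an alkene that carries a cyanomethyl group.

What sits at the reacting atoms? C1 is a ring methylene in the reactant and the terminal methylene of the alkene. C5 bears a hydrogen and the cyanomethyl group; it is a stereocentre in the reactant and an alkene carbon in the product. N7 carries the methyl group, and C6 carries the oxygen.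

The geometries come from B3LYP-D3(BJ)/def2-SVP and stay the same at both levels; a reaction energy is the difference between the separate, relaxed molecules of the two sides; electronic energies in the gas phase are used throughout.

This step's reaction energy reads 17.0 kcal/mol at M06-2X/def2-TZVP and 19.6 kcal/mol at ωB97M-V/def2-TZVP: a shift of +2.6 kcal/mol.

In this class, with 46 steps counted, the median shift is +2.5 kcal/mol, with eight of ten between +1.6 kcal/mol and +3.2 kcal/mol; this step is among those counted and lies inside that span.

On a further step of the class, the estimate of the reaction energy at ωB97M-V/def2-TZVP is the value at M06-2X/def2-TZVP plus 2.5 kcal/mol, with a margin of 0.9 kcal/mol (how far that span reaches from its median); that margin is on the change of level alone.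

For this step the rule yields 17.0 kcal/mol plus 2.5 kcal/mol, that is 19.5 kcal/mol; at ωB97M-V/def2-TZVP the calculation gives 19.6 kcal/mol; the two values lie 0.1 kcal/mol apart, inside the margin.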